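Notes to self, starting from the drawing. One partner is `C/[C:1](c1cccc(Cl)c1)=[S+:8]\[O-:2]`: C1 carries a methyl group and a meta-chlorophenyl ring and is double-bonded to S8, and S8 carries O2, with a formal plus on sulfur and a formal minus on oxygen. The other is `FC(F)(F)[C:4]#[CH:5]`: C4 carries the trifluoromethyl group, C5 carries a hydrogen, and a triple bond joins them. C1 and O2 are the two ends that can reach the alkyne, and C4 and C5 are the two carbons on offer, so there are two ways to line them up. Either way a five-membered ring results, holding C1, S8, O2 and both alkyne carbons.

Way one is the substituted carbon at oxygen path, `C/[C:1](c1cccc(Cl)c1)=[S+:8]\[O-:2].FC(F)(F)[C:4]#[CH:5]>>C[C@:1]1(c2cccc(Cl)c2)[S:8][O:2][C:4](C(F)(F)F)=[CH:5]1`: C1-C5 forms, O2-C4 forms, and the ring product is `C[C@@:1]1(c2cccc(Cl)c2)[CH:5]=[C:4](C(F)(F)F)[O:2][S:8]1`, with C4 and its trifluoromethyl group sitting on O2. Way two is the substituted carbon at carbon path, `C/[C:1](c1cccc(Cl)c1)=[S+:8]\[O-:2].FC(F)(F)[C:4]#[CH:5]>>C[C@:1]1(c2cccc(Cl)c2)[S:8][O:2][CH:5]=[C:4]1C(F)(F)F`: C1-C4 forms, O2-C5 forms, and the ring product is `C[C@:1]1(c2cccc(Cl)c2)[S:8][O:2][CH:5]=[C:4]1C(F)(F)F`, with C4 and its trifluoromethyl group joined to C1. On both, C1-S8 drops to a single bond and C4-C5 drops from a triple to a double bond. The methyl and aryl groups stay on C1, now a ring carbon with four different neighbours.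

What would one expect from these structures? The forecaster reasoned that C1 would be the nucleophilic end of the dipole (probably a mistake, since in a sulfine like this one that end is normally the oxygen) and that C5 would be the electron-poor end of the alkyne. On the forecaster's premise, that pairing should put C1 on C5 and leave O2 to close onto C4. A bond from C1 to C4 would also force the carbon holding the aryl ring and the methyl group right against the carbon holding the trifluoromethyl group. The forecaster expected that the two arguments would reinforce each other. The forecaster argued that the path forming C1-C5 and O2-C4 would have the lower barrier. The forecaster judged that the two barriers would sit a clear margin apart.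

What follows is electronic energy at ωB97M-V/def2-TZVP on geometries from B3LYP-D3(BJ)/def2-SVP in the gas phase wherever nothing else is named, with each barrier counted from the separated molecules. The blind forecast that the substituted carbon at oxygen path would have the lower barrier does not hold: the barrier in electronic energy above the separated molecules at ωB97M-V/def2-TZVP//B3LYP-D3(BJ)/def2-SVP in the gas phase on the substituted carbon at carbon path, 17.4 kcal/mol, is lower than that on the substituted carbon at oxygen path, 19.5 kcal/mol. On the size of the gap, the blind forecast of 3.0 kcal/mol for the gap by which the substituted carbon at oxygen path would lie below the other, both barriers taken in electronic energy above the separated molecules at ωB97M-V/def2-TZVP//B3LYP-D3(BJ)/def2-SVP in the gas phase, came out 5.1 kcal/mol too large.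

Now the two saddle points, one path at a time, and a note for later me: the bond orders are of Wiberg's kind, in the IAO basis, at B3LYP-D3(BJ)/def2-SVP. On the path forming C1-C5 and O2-C4, the optimised structure has lengths of 2.25 Å for C1-C5 and 2.08 Å for O2-C4 at the transition state of the substituted carbon at oxygen path. Progress along those same two bonds: C1-C5 has covered 32% of the way to its product bond order, and O2-C4 has covered 28% of the way to its product bond order.

Turning to the path forming C1-C4 and O2-C5, the saddle point shows lengths of 2.40 Å for C1-C4 and 1.99 Å for O2-C5 at the transition state of the substituted carbon at carbon path. Its two progress figures: C1-C4 has covered 25% of the way to its product bond order, and O2-C5 has covered 32% of the way to its product bond order. For where these saddle points sit along the way, the transition state is early in both paths.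

Setting the two barriers side by side, the barrier in electronic energy above the separated molecules at ωB97M-V/def2-TZVP//B3LYP-D3(BJ)/def2-SVP in the gas phase of the substituted carbon at oxygen path lies 2.1 kcal/mol above that of the substituted carbon at carbon path. The substituted carbon at carbon path is favoured over the substituted carbon at oxygen path, of the paths computed.

What about the two ring products? Here the reaction energy in electronic energy between the separate, relaxed molecules of the two sides at ωB97M-V/def2-TZVP//B3LYP-D3(BJ)/def2-SVP in the gas phase on the substituted carbon at oxygen path, -52.0 kcal/mol, is higher than that on the substituted carbon at carbon path, -54.4 kcal/mol. For later comparison, the barrier in electronic energy above the separated molecules at B3LYP-D3(BJ)/def2-SVP in the gas phase on the substituted carbon at carbon path, 6.8 kcal/mol, is lower than that on the substituted carbon at oxygen path, 10.5 kcal/mol.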